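Start with the groups on and next to the reacting atoms, which you can read straight from the drawing: `C[C:6]#[N+:5][O-:9].CO/[CH:4]=[CH:3]/C=O>>CO[C@H:4]1[C:6](C)=[N:5][O:9][C@@H:3]1C=O`. As drawn, from left to right, this step is a 1,3-dipolar cycloaddition of a nitrile oxide to an alkene. What do you find on the left side? One partner, `C[C:6]#[N+:5][O-:9]`, is the nitrile oxide: C6 holds a methyl group and a triple bond to N5, N5 carries the formal positive charge and O9 the formal negative one. The other partner, `CO/[CH:4]=[CH:3]/C=O`, is the alkene: C4 bears a methoxy group and C3 an aldehyde group, each carbon has one hydrogen, and the two groups stand trans across the double bond as drawn. And the right side? It holds one molecule, `CO[C@H:4]1[C:6](C)=[N:5][O:9][C@@H:3]1C=O`, with a ring of five atoms: C3, C4, C6, N5 and O9. Which bonds are new? C6-C4 forms and O9-C3 forms. Which are gone? Look for a pair of atoms that comes apart and you find none: C4-C3 drops to a single bond, and C6-N5 is triple on the left and double on the right. The formal charges on N5 and O9 are absent from the product, and C3 and C4 are stereocentres there, each drawn with a defined configuration. The energies are electronic, in the gas phase; a reaction energy is the difference between the separate, relaxed molecules of the two sides; one set of geometries, optimised at B3LYP-D3(BJ)/def2-SVP, serves both levels. This step's reaction energy reads -28.9 kcal/mol at B3LYP-D3(BJ)/def2-SVP and -37.1 kcal/mol at ωB97M-V/def2-TZVP; that is a shift of -8.2 kcal/mol. In this class, with 1,539 steps counted, the median shift is -7.2 kcal/mol, with eight of ten between -9.6 kcal/mol and -5.8 kcal/mol; this step is among those counted and lies inside that span. Given a further step of the class, the class's rule gives its reaction energy at ωB97M-V/def2-TZVP as the one at B3LYP-D3(BJ)/def2-SVP less 7.2 kcal/mol, allowing 2.4 kcal/mol (how far the span above reaches from its median); the margin tells how well the one level can stand in for the other in this class, not how accurate either is. On this step: -28.9 kcal/mol less 7.2 kcal/mol gives -36.1 kcal/mol, against -37.1 kcal/mol at ωB97M-V/def2-TZVP; the difference, 1.0 kcal/mol, is inside the margin.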